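In `C/[C:8](N)=[C:1](\C)N.C[O:9][CH3:7]>>C[O:9][C:1](C)(N)[C:8](C)(N)[CH3:7]`, each carbon of the double bond, C1 and C8, bears one amino group and one methyl group, and the ether oxygen O9 bears two methyl groups, one of them C7. The class of this step gathers steps that start from two molecules, drawn from a public data set and recomputed at one level, in each of which, as here, a carbon-carbon bond forms, a carbon-oxygen bond forms, a carbon-oxygen bond breaks and a carbon-carbon double bond becomes a single bond. The class takes in which changing bonds share an atom and leaves out all else in a structure; in size the members go up to 10 non-hydrogen atoms.

The alkene is a chain of four carbons with its double bond at the centre, and neither C1 nor C8 carries a hydrogen. The partner is dimethyl ether, with O9 between two equivalent methyl carbons, and the labels single out C7 as the one that is transferred. The drawing of the alkene alone does not tell C1 from C8, and they differ only by what each receives from the ether. All species are drawn uncharged. C7-O9 breaks, and the two parts of the ether add across the alkene: C7-C8 forms, O9-C1 forms, and C1-C8 drops to a single bond, all in the same step. At the saddle point the reacting atoms C7, C8, C1 and O9 form a ring of four atoms. In the product, C1 now bears a methoxy group, a methyl group and an amino group, and C8 now bears two methyl groups and an amino group.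

The two barriers told here count from the separated molecules; in this class two molecules meet at the saddle point; all at B3LYP-D3(BJ)/def2-SVP, geometries and harmonic frequencies too, as ideal gases at 298.15 K and 1 atm each. To the electronic barrier are added the changes in zero-point energy and thermal enthalpy and the entropy term, which is minus the temperature times the change in entropy. This step's barrier is 70.8 kcal/mol in electronic energy and 81.9 kcal/mol in free energy: a correction of +11.1 kcal/mol. Taken alone the entropy term amounts to +12.8 kcal/mol; joining two freely moving molecules into one unit at the saddle point trades translation and rotation for vibration. 170 steps counted for the class: a median correction of +12.6 kcal/mol, four in five between +9.8 kcal/mol and +14.2 kcal/mol; this step's correction lies inside that range. To estimate a further step of this class, add 12.6 kcal/mol to its electronic barrier and expect to be within 2.8 kcal/mol, as for at least four in five counted steps. On this step the rule predicts 83.4 kcal/mol, the calculation finds 81.9 kcal/mol, 1.5 kcal/mol away, inside the margin. On the same geometries the more reliable ωB97M-V/def2-TZVP gives this step an electronic barrier of 78.7 kcal/mol.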